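I start with the drawing: `C[C:7]#[N+:8][CH2-:6].CCO[C:4](C)=[CH2:1]>>CCO[C@@:4]1(C)[C:7](C)=[N:8][CH2:6][CH2:1]1`. C7 carries a methyl group and is bonded to N8, which bears the positive charge. N8 is bonded to C6, a methylene end with the negative charge. In the other molecule, C4 carries an ethoxy group and a methyl group. C1 is a methylene end, double-bonded to C4. Two bonds form, C7-C4 and C6-C1. C4-C1 drops to a single bond, and C7-N8 drops from a triple to a double bond. The product holds a five-membered ring with a nitrogen in it. C4 keeps its ethoxy group and its methyl group in that product.

The step drawn here, read from left to right, is a 1,3-dipolar cycloaddition of a nitrile ylide to an alkene.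

I have one step and one saddle point, and I want to pin down what its barrier means. How high is it? From which starting point do I count? Does the figure move when I change the level of theory? Does it move when a continuum solvent comes in?

I fix the convention before I quote anything: energies are given in electronic energy at ωB97M-V/def2-TZVP//B3LYP-D3(BJ)/def2-SVP in the gas phase, unless something else is named, and a barrier is counted from the separated molecules. The step has a barrier in electronic energy above the separated molecules at ωB97M-V/def2-TZVP//B3LYP-D3(BJ)/def2-SVP in the gas phase that comes to 11.8 kcal/mol.

Now I change the starting point. The two molecules can also meet in a complex. The same saddle point then shows a barrier in electronic energy above the complex of the two partners at ωB97M-V/def2-TZVP//B3LYP-D3(BJ)/def2-SVP in the gas phase that comes to 16.5 kcal/mol. How far apart do the two zeros lie at the level of the geometry? Counted from the complex of the two partners the barrier in electronic energy at B3LYP-D3(BJ)/def2-SVP in the gas phase is 6.9 kcal/mol higher than counted from the separated molecules. The depth of the complex is no sharp number here: in a double-zeta basis close partners borrow each other's basis functions, and that lowers both the complex and the transition state by a few kcal/mol against the separated molecules.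

Next I hold the geometries fixed and change the level. On the geometries optimised at B3LYP-D3(BJ)/def2-SVP, the saddle point's and those of the minima on both sides, the barrier in electronic energy above the separated molecules in the gas phase comes to 8.8 kcal/mol at B3LYP-D3(BJ)/def2-SVP, 7.4 kcal/mol at B3LYP-D3(BJ)/6-31G(d), 10.6 kcal/mol at M06-2X/6-311+G(d,p), 10.9 kcal/mol at ωB97X-D/def2-SVP and 11.8 kcal/mol at ωB97M-V/def2-TZVP. I take each shift against the geometry's own level, one at a time. Staying with the same functional, in electronic energy in the gas phase, the change from B3LYP-D3(BJ)/def2-SVP to B3LYP-D3(BJ)/6-31G(d)//B3LYP-D3(BJ)/def2-SVP lowers the barrier, counted from the separated molecules, by 1.4 kcal/mol. Moving to another functional and basis set, in electronic energy in the gas phase, the change from B3LYP-D3(BJ)/def2-SVP to M06-2X/6-311+G(d,p)//B3LYP-D3(BJ)/def2-SVP raises the barrier, counted from the separated molecules, by 1.8 kcal/mol. Moving to another functional alone, in electronic energy in the gas phase, the change from B3LYP-D3(BJ)/def2-SVP to ωB97X-D/def2-SVP//B3LYP-D3(BJ)/def2-SVP raises the barrier, counted from the separated molecules, by 2.1 kcal/mol.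

Last comes the medium. I take toluene first. Going from the gas phase to a conductor-like polarizable continuum model of toluene at B3LYP-D3(BJ)/def2-SVP, in electronic energy, raises the barrier, counted from the separated molecules, by 1.1 kcal/mol. For its second model, going from the gas phase to the SMD (solvation model based on density) continuum model of toluene at B3LYP-D3(BJ)/def2-SVP, in electronic energy, raises the barrier, counted from the separated molecules, by 1.6 kcal/mol. For acetonitrile, going from the gas phase to a conductor-like polarizable continuum model of acetonitrile at B3LYP-D3(BJ)/def2-SVP, in electronic energy, raises the barrier, counted from the separated molecules, by 1.9 kcal/mol. With its second model, going from the gas phase to the SMD (solvation model based on density) continuum model of acetonitrile at B3LYP-D3(BJ)/def2-SVP, in electronic energy, raises the barrier, counted from the separated molecules, by 2.2 kcal/mol.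

Where does the step lead once the ring has closed? The path ends with a reaction energy in electronic energy between the minima at the two ends of the path at B3LYP-D3(BJ)/def2-SVP in the gas phase that comes to -58.3 kcal/mol. The step shows a reaction energy in electronic energy between the minima at the two ends of the path at ωB97M-V/def2-TZVP//B3LYP-D3(BJ)/def2-SVP in the gas phase that comes to -67.7 kcal/mol.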